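Bonds to make and break in `CO[B:4](OC)[CH2:2][C:8]#[CH:9].c1coc(C[CH:6]=[O:5])n1>>CO[B:4](OC)[O:5][C@H:6](Cc1ncco1)[CH:9]=[C:8]=[CH2:2]`: C9-C6 and B4-O5 form, C2-B4 breaks. As drawn, from left to right, this step is a propargylboration of an aldehyde, in which the far end of the triple bond takes the carbonyl carbon over a ring of six.

On the left, `[CH:9]#[C:8][CH2:2][B:4](OC)OC` is the dimethyl ester of propargylboronic acid. Its boron, B4, bears two methoxy groups and is joined through C2-B4 to the methylene carbon of a propargyl chain. That methylene carbon is C2. The triple bond lies between C8 and C9, and C9 is the terminal alkyne carbon, the end that bears a hydrogen. The other molecule, `[O:5]=[CH:6]Cc1ncco1`, is an aldehyde, with O5 as its carbonyl oxygen and C6 as its carbonyl carbon. A methylene group ties the aldehyde to an oxazole, a ring of five atoms with one oxygen and one nitrogen, at the ring carbon between those two.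

On the right stands a single molecule, `[CH2:2]=[C:8]=[CH:9][C@@H:6](Cc1ncco1)[O:5][B:4](OC)OC`, a borate ester: B4 is now bonded to three oxygens, the two of the methoxy groups and O5. O5-C6 drops to a single bond, which leaves O5 as the oxygen bridging C6 and B4. C6 is now a secondary carbon bearing that oxygen, drawn as a stereocentre with a defined configuration. C9-C8 is drawn triple on the left and double on the right, and C8-C2 rises to a double bond. The three carbons now form an allene, with C8 as its central carbon, C2 as its methylene end and C9 as the end attached to C6.

Both reaction energies are taken between the separate, relaxed molecules of the two sides, the reactant side's energy being taken off the product side's; the level is B3LYP-D3(BJ)/def2-SVP in the gas phase, for geometries and harmonic frequencies too; throughout this class two molecules become one; 298.15 K, every species an ideal gas at 1 atm. This step's reaction energy: -52.1 kcal/mol in electronic energy, -34.9 kcal/mol in free energy; the correction is +17.2 kcal/mol. By itself the entropy term is +14.2 kcal/mol: of two molecules' translation and rotation only one molecule's is left in the product; zero-point energy and thermal enthalpy make up the other +3.0 kcal/mol of the correction. Over 22,021 computed steps of every class in which two molecules become one (up to 28 non-hydrogen atoms), +18.1 kcal/mol is the median correction, and from +16.1 kcal/mol to +19.7 kcal/mol lie four in five; where no class is known, add 18.1 kcal/mol to the electronic reaction energy and keep a margin of 2.0 kcal/mol. That margin comes from the classes counted, most of them cycloadditions, and does not hold for every class: many steps that join two molecules add only about 15 kcal/mol. Set apart as this class, 34 counted steps show a median correction of +15.9 kcal/mol, with +14.8 kcal/mol to +16.7 kcal/mol for four in five; this step lies over that range. The reaction energy in free energy of a further step of this class is estimated by its electronic reaction energy plus 15.9 kcal/mol, the margin being 1.1 kcal/mol, as far as that range reaches from the median; it is the correction's spread that the margin measures: how accurate the reaction energy is at this level is another matter. On this step the coarser rule gives -34.0 kcal/mol against -34.9 kcal/mol computed: 0.9 kcal/mol apart, inside the coarser rule's margin of 2.0 kcal/mol. With the class's median instead, -52.1 kcal/mol plus 15.9 kcal/mol makes -36.2 kcal/mol, 1.3 kcal/mol away from the computed -34.9 kcal/mol, outside the class's margin of 1.1 kcal/mol; the nearer estimate is the coarser one.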